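Here is the ring of five reacting atoms at the saddle point of the reaction `C[Si](C)(C)[N:7]=[N+:4]=[N-:9].C/[CH:1]=[CH:6]/C#N>>C[Si](C)(C)[N:7]1[N:4]=[N:9][C@H:6](C#N)[C@H:1]1C`: N7, N4 and N9 from the azide, then C6 and C1 from the alkene, closing back onto N7. As drawn, from left to right, this step is a 1,3-dipolar cycloaddition of an azide to an alkene.

What are the two molecules? The one on the left is trimethylsilyl azide, a chain of three nitrogen atoms. You find its silicon on N7, and that silicon carries three methyl groups. N7 is joined to N4 by a double bond. N4, the middle nitrogen, bears a formal positive charge, and N9, at the far end of the chain, bears a formal negative charge. Neither N4 nor N9 carries a substituent.

And the partner? It is a small alkene with a double bond between C1 and C6. C1 bears a methyl group and one hydrogen. C6 bears a cyano group and one hydrogen. As drawn, the methyl and cyano groups stand trans across that double bond.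

Now, what has to happen between these atoms? Two bonds form. N7-C1 forms, joining the nitrogen that bears silicon to the carbon that bears the methyl group. N9-C6 forms, joining the charged end of the chain to the carbon that bears the cyano group. C1-C6 drops to a single bond, and N7-N4 drops to a single bond.

What do you see in the product? Each end of the nitrogen chain has taken one alkene carbon, so a five-membered ring of three nitrogens and two carbons closes. The formal charges on N4 and N9 are gone from the drawing. The trimethylsilyl group stays on N7, the methyl group on C1 and the cyano group on C6, and C1 and C6 are both drawn as stereocentres.

How far have N7-C1 and N9-C6 come at the saddle point, and where does this step stand among its like?

Counted from the complex of the two partners, the energies are electronic, at B3LYP-D3(BJ)/def2-SVP in the gas phase; how far a bond has come is measured by the share made of its change in Wiberg bond order from end to end of the path. This step's barrier is 20.9 kcal/mol and its reaction energy -10.7 kcal/mol. At the saddle point N7-C1 measures 2.00 Å (bond order 0.43) and N9-C6 measures 2.19 Å (bond order 0.35). On the mean the two forming bonds have come 40% of their way at the saddle point; the 434 steps of its class computed alike show a median of 35%, eight of ten between 26% and 39%: this step lies at the upper edge of that span, within a point of its end. Cut in two at their median reaction energy, -21.0 kcal/mol, these steps part so: the more downhill half has its saddle points at a median of 34%, the other half at 37%: in this class the bonds have come less far at the saddle points of the more downhill steps; this step is of the less downhill half. Three classes computed alike, in the order of their median reaction energies, each with that median and with the median of how far the bonds have come at its saddle points: 67 steps of the kind a diimide reduction of an alkyne: -89.5 kcal/mol, 15%; this step's own class, 434 steps: -21.0 kcal/mol, 35%; 333 steps of the kind a cheletropic loss of carbon monoxide from a cyclic ketone to a diene: +28.4 kcal/mol, 58%. A next step of this step's class has 9 points to allow for around the class's median: eight of ten or more of its steps keep within that; less far the more downhill that next step is.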